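In `C/[N:2]=[C:4](\C)[O:8][C:6](=O)c1ccc(F)cc1>>C[N:2]([C:4](C)=[O:8])[C:6](=O)c1ccc(F)cc1`, the reacting atoms of the left-hand molecule carry these groups as drawn: C4 bears a methyl group, N2 bears a second methyl group, and C6 bears a carbonyl oxygen and a phenyl ring with fluorine para to C6. The step drawn here, read from left to right, is a Mumm rearrangement. The reactant is an open-chain isoimide: C4 is double-bonded to N2 and single-bonded to O8, and O8 links C4 to the acyl carbon C6. The double-bond geometry as drawn puts the two methyl groups on one side of the C4-N2 bond, with O8 on the side opposite the methyl group of N2. N2 has two substituents in this structure, the methyl group and C4, and three bonds separate it from C6 along the chain through C4 and O8. N2 and O8 are attached to C4 on both sides of the arrow; the link that changes partner is the one to C6. Four bonds change between the two structures. N2-C6 forms and O8-C6 breaks, and C6 keeps its carbonyl oxygen and its ring. C4-O8 rises to a double bond, and C4-N2 drops to a single bond. The product `C[C:4](=[O:8])[N:2](C)[C:6](=O)c1ccc(F)cc1` is an imide: N2 now bears three carbon substituents, namely the methyl group, the acetyl carbon C4 and the aroyl carbon C6, and O8 is the carbonyl oxygen of C4. No new ring appears in it. Gas phase, electronic energies, barriers from the reactant at its lowest located minimum; the geometries come from B3LYP-D3(BJ)/def2-SVP. At M06-2X/def2-TZVP this step's barrier is 25.3 kcal/mol, at ωB97M-V/def2-TZVP 22.5 kcal/mol: a move by -2.8 kcal/mol. Eight of ten of the 110 steps of its class computed alike show a move between -2.9 kcal/mol and -2.1 kcal/mol, with a median of -2.6 kcal/mol: this step lies inside that span. Add the class's median to a barrier at M06-2X/def2-TZVP: in eight of ten or more of these steps the sum lay within 0.5 kcal/mol of the barrier at ωB97M-V/def2-TZVP; on a next step of the class allow for as much. This step's own sum, 22.7 kcal/mol, misses its barrier at ωB97M-V/def2-TZVP by 0.2 kcal/mol: within the allowance; without the median added the miss is 2.8 kcal/mol; this step is itself among the 110 steps counted.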